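Right, eyes on the board, and start with what the drawing tells you. Here is the reaction as drawn: `c1ccc([N+:9](=[CH2:6])[O-:3])cc1.O=C1OC[CH:2]=[CH:4]1>>O=C1OC[C@@H:2]2[CH2:6][N:9](c3ccccc3)[O:3][C@H:4]12`. On the left you have a nitrone. N9 carries a phenyl ring and a formally negative O3, and it is joined by a double bond to C6, a methylene carbon with nothing else on it. Its partner is a five-membered ring holding an ester group. C2 and C4 are the two ring carbons joined by the double bond, each with one hydrogen. C4 sits right next to the carbonyl carbon of the ester group; C2 sits next to the ring's methylene carbon, which is bonded to the ring oxygen.

The step drawn here, read from left to right, is a 1,3-dipolar cycloaddition of a nitrone to an alkene.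

Now compare the two sides. C6-C2 is a new bond, O3-C4 is a new bond, and a ring of five atoms closes through C2, C6, N9, O3 and C4. C6-N9 drops to a single bond, and C2-C4 drops to a single bond. In the product N9 and O3 are both neutral. The phenyl ring stays on N9, and the ester group stays in the old ring, which now shares C2 and C4 with the new one. The path you are about to follow is the endo one.

You will want energies and bond orders along that path, and two conventions go with them. For the energies, the level is B3LYP-D3(BJ)/def2-SVP in the gas phase and the energies are given in electronic energy, unless something else is named; a barrier is counted from the complex of the two partners. For the bonds, the bond orders are of Wiberg's kind, in the IAO basis.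

Put your eye on C6-C2 and O3-C4, and you find that 25% of the way along the stretch of the path in which the bonds change the electronic energy at B3LYP-D3(BJ)/def2-SVP in the gas phase lies 7.5 kcal/mol above the complex of the two partners; C6-C2 measures 2.33 Å (bond order 0.21), O3-C4 measures 2.37 Å (0.14).

Where does the transition state lie? The transition state is reached at 42% of the stretch of the path in which the bonds change.

How high does it stand? The calculation gives a 9.9 kcal/mol barrier above the complex of the two partners, in electronic energy at B3LYP-D3(BJ)/def2-SVP in the gas phase. Beside it stands a 14.4 kcal/mol barrier above the complex of the two partners, in electronic energy at ωB97M-V/def2-TZVP//B3LYP-D3(BJ)/def2-SVP in the gas phase.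

How far have the forming bonds come by then? At the transition state the two forming bonds stand, on average, at 36% of their change in bond order; under 40% counts as early and over 60% as late, so it is early; the per cent of the stretch measures something else, the place on the way. Along the path the bonds change in one stage.

Look again at the atoms C6, C2, O3 and C4, and you see that 49% of the way along the stretch of the path in which the bonds change the electronic energy at B3LYP-D3(BJ)/def2-SVP in the gas phase lies 9.3 kcal/mol above the complex of the two partners; C6-C2 measures 1.98 Å (bond order 0.55), O3-C4 measures 2.17 Å (0.34).

The point at 49% of that stretch is not the path's end: its energy stands 32.6 kcal/mol above the minimum at the product end of the path. The computed step has a -23.3 kcal/mol reaction energy between the minima at the two ends of the path, in electronic energy at B3LYP-D3(BJ)/def2-SVP in the gas phase.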